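Question: for the addition of `[F:1][C:8][F:3]` to `C[C:5]#[C:9]C`, how does the computed barrier depend on the level at which the energy is evaluated?

Two bonds have to be made, C8-C5 and C8-C9, and none has to be broken. C8 is the carbon of `[F:1][C:8][F:3]`, which carries F1 and F3 and has only these two neighbours. C5 and C9 are the two carbons of the triple bond in `C[C:5]#[C:9]C`, each bearing one methyl group. When C8 is joined to both of them, a three-membered ring closes, and C5-C9 drops to a double bond. The product is `C[C:5]1=[C:9](C)[C@:8]1([F:1])[F:3]`, with both fluorine atoms still attached to the ring carbon C8.

The saddle point and the minima on both sides of it were optimised at B3LYP-D3(BJ)/def2-SVP in the gas phase; every other level named below is a single point on those same structures. How high is the barrier at the level of the geometry? What does each of the other levels make of it? What is the reaction energy?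

On the convention: what follows is electronic energy at B3LYP-D3(BJ)/def2-SVP in the gas phase wherever nothing else is named, with each barrier counted from the complex of the two partners. For the climb to the saddle point the calculation gives a barrier of 6.2 kcal/mol in electronic energy above the complex of the two partners at B3LYP-D3(BJ)/def2-SVP in the gas phase. Ring closure comes with a reaction energy in electronic energy between the minima at the two ends of the path at B3LYP-D3(BJ)/def2-SVP in the gas phase that comes to -51.5 kcal/mol.

Now the other levels, taken by name. Keeping the first part of the name and exchanging the basis set leads to a barrier of 5.8 kcal/mol in electronic energy above the complex of the two partners at B3LYP-D3(BJ)/6-31G(d)//B3LYP-D3(BJ)/def2-SVP in the gas phase. As for the shift, in electronic energy in the gas phase, the change from B3LYP-D3(BJ)/def2-SVP to B3LYP-D3(BJ)/6-31G(d)//B3LYP-D3(BJ)/def2-SVP moves the barrier, counted from the complex of the two partners, by 0.4 kcal/mol, which counts as about the same.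

Next in line is a level that yields a barrier of 8.8 kcal/mol in electronic energy above the complex of the two partners at M06-2X/6-31G(d)//B3LYP-D3(BJ)/def2-SVP in the gas phase. Here, in electronic energy in the gas phase, the change from B3LYP-D3(BJ)/def2-SVP to M06-2X/6-31G(d)//B3LYP-D3(BJ)/def2-SVP raises the barrier, counted from the complex of the two partners, by 2.6 kcal/mol.

The single point after that returns a barrier of 4.9 kcal/mol in electronic energy above the complex of the two partners at PBE0-D3(BJ)/def2-TZVP//B3LYP-D3(BJ)/def2-SVP in the gas phase. Set against the geometry's own level, in electronic energy in the gas phase, the change from B3LYP-D3(BJ)/def2-SVP to PBE0-D3(BJ)/def2-TZVP//B3LYP-D3(BJ)/def2-SVP lowers the barrier, counted from the complex of the two partners, by 1.3 kcal/mol.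

Two levels remain, which share the first part of their name. For one of them, in electronic energy in the gas phase, the change from B3LYP-D3(BJ)/def2-SVP to ωB97X-D/def2-SVP//B3LYP-D3(BJ)/def2-SVP raises the barrier, counted from the complex of the two partners, by 3.4 kcal/mol. For the other, in electronic energy in the gas phase, the change from B3LYP-D3(BJ)/def2-SVP to ωB97X-D/6-311+G(d,p)//B3LYP-D3(BJ)/def2-SVP raises the barrier, counted from the complex of the two partners, by 2.9 kcal/mol.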